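The three-nitrogen chain of `C/[N:4]=[N+:8](\C)[N-:3]C(=O)OC` ends in two different groups. N3 bears the formal negative charge and carries the methoxycarbonyl group, N4 carries a methyl group, and the central N8, with the formal positive charge, carries a second methyl group. The alkyne `C[C:9]#[C:7]C(F)(F)F` is unsymmetrical as well: C7 bears the trifluoromethyl group and C9 a methyl group. N3 and N4 are the two ends that can bond to the alkyne carbons, with N8 between them, so a ring of five atoms closes. The alkyne can be turned two ways, and each way is one path. In path 1, `COC(=O)[N-:3]/[N+:8](C)=[N:4]/C.C[C:9]#[C:7]C(F)(F)F>>COC(=O)[N:3]1[N:8](C)[N:4](C)[C:9](C)=[C:7]1C(F)(F)F`, N4-C9 and N3-C7 form, giving `COC(=O)[N:3]1[C:7](C(F)(F)F)=[C:9](C)[N:4](C)[N:8]1C`, with the trifluoromethyl group on the ring carbon next to N3. In path 2, `COC(=O)[N-:3]/[N+:8](C)=[N:4]/C.C[C:9]#[C:7]C(F)(F)F>>COC(=O)[N:3]1[N:8](C)[N:4](C)[C:7](C(F)(F)F)=[C:9]1C`, N4-C7 and N3-C9 form, giving `COC(=O)[N:3]1[C:9](C)=[C:7](C(F)(F)F)[N:4](C)[N:8]1C`, with the trifluoromethyl group on the ring carbon next to N4. In both paths two bonds form, N4-N8 drops to a single bond and the carbon-carbon triple bond ends as a double bond.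

From these structures the forecaster reasoned that the carbonyl group on N3 would soak up electron density at that end. It reasoned that N4 would then be the more nucleophilic terminus. The forecaster argued that the trifluoromethyl group would make the remote carbon C9 the site for nucleophilic attack. It thought that C7 would accept the bond from N3. The forecaster reasoned that pairing N4 with C9 should lower the barrier of path 1. The forecaster expected that path 1 would have the lower barrier and estimated the gap by which it would lie below path 2.

What follows is electronic energy at ωB97M-V/def2-TZVP on geometries from B3LYP-D3(BJ)/def2-SVP in the gas phase wherever nothing else is named, with each barrier counted from the separated molecules. The blind forecast that path 1 would have the lower barrier does not hold: the barrier in electronic energy above the separated molecules at ωB97M-V/def2-TZVP//B3LYP-D3(BJ)/def2-SVP in the gas phase on path 1, 13.5 kcal/mol, is higher than that on path 2, 10.1 kcal/mol. As to the size of the gap, the blind forecast of 2.0 kcal/mol for the gap by which path 1 would lie below the other, both barriers taken in electronic energy above the separated molecules at ωB97M-V/def2-TZVP//B3LYP-D3(BJ)/def2-SVP in the gas phase, came out 5.4 kcal/mol too large. Set side by side, path 2 is favoured over path 1, of the paths computed, and the barrier in electronic energy above the separated molecules at ωB97M-V/def2-TZVP//B3LYP-D3(BJ)/def2-SVP in the gas phase of path 1 lies 3.4 kcal/mol above that of path 2.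

The next question is what the two saddle points look like. The transition state of path 1 holds its reacting atoms in a ring of five atoms. The optimised structure has 2.17 Å for N4-C9 and 2.15 Å for N3-C7 at the transition state of path 1. Bond orders are Wiberg bond orders in the IAO basis, at B3LYP-D3(BJ)/def2-SVP. On that measure, N4-C9 stands at 30% of its change in bond order at the transition state of path 1, and N3-C7 stands at 30% of its change in bond order. N3-C7 and N4-C9 are about equally far along at the transition state of path 1.

Turning the alkyne round gives the second saddle point, where the new bonds are N4-C7 and N3-C9. Its geometry has 2.16 Å for N4-C7 and 2.16 Å for N3-C9 at the transition state of path 2. In terms of bond order, N4-C7 stands at 29% of its change in bond order, and N3-C9 stands at 31% of its change in bond order. N3-C9 and N4-C7 are about equally far along at the transition state of path 2. Across the pair, the transition state is early in both paths.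

The two ring products differ in which ring carbon bears the trifluoromethyl group. For these two products, the reaction energy in electronic energy between the separate, relaxed molecules of the two sides at ωB97M-V/def2-TZVP//B3LYP-D3(BJ)/def2-SVP in the gas phase on path 1, -64.2 kcal/mol, is higher than that on path 2, -66.7 kcal/mol. How far the gap hangs on the method can be read from a second pair of barriers: the barrier in electronic energy above the separated molecules at B3LYP-D3(BJ)/def2-SVP in the gas phase on path 1, 6.5 kcal/mol, is higher than that on path 2, 2.9 kcal/mol.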